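`C[Si](C)(C)/[CH:7]=[CH:6]/[CH:9]=[CH2:3].N#C[C:1]#[CH:8]>>C[Si](C)(C)[C@H:7]1[CH:6]=[CH:9][CH2:3][C:1](C#N)=[CH:8]1`

`CC(C)(C)/[CH:7]=[CH:6]/[CH:9]=[CH2:3].N#C[C:1]#[CH:8]>>CC(C)(C)[C@@H:7]1[CH:6]=[CH:9][CH2:3][C:1](C#N)=[CH:8]1`

The two reactions shown share their class: either one, taken from left to right as drawn, is a Diels-Alder reaction with an alkyne as the dienophile.

One swap separates the two: the trimethylsilyl member carries a trimethylsilyl group on C7, and the tert-butyl member carries a tert-butyl group there. The atom attached to C7 is silicon in the first and the central carbon of the group in the second. Left-hand side, both members: two molecules. One is the open-chain diene, with C7, C6, C9 and C3 in a row, double bonds between C7 and C6 and between C9 and C3, and C3 as the methylene end. The other is the same alkyne in both, with C1 triple-bonded to C8, the cyano group on C1 and hydrogen on C8. Right-hand side, both members: one molecule, a six-membered ring running C7, C6, C9, C3, C1, C8. New bonds: C3-C1 and C7-C8, the two that close the ring. C6-C7 drops to a single bond, and so does C3-C9. C9-C6 rises to a double bond. C1-C8 is a double bond where the left-hand side has a triple bond. The changed group sits directly on C7, an atom whose bonds change, on both sides: a chain end on the left, a ring carbon joined to C8 on the right.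

Only the kind of energy changes; level and medium stay B3LYP-D3(BJ)/def2-SVP and the gas phase; right-hand side less left-hand side, taken between the separate, relaxed molecules of the two sides: that is either member's reaction energy; the same structures, optimised at B3LYP-D3(BJ)/def2-SVP, are used for both kinds of energy, and the harmonic frequencies come from that level; lower means more negative or less positive, and a lower member is named only where the two differ by more than 1.0 kcal/mol; each free energy is that of ideal gases at 1 atm and 298.15 K; two molecules end as one in both reactions: translation and rotation are given up for vibration, a loss of entropy that the free energy counts and the electronic energy does not.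

Taken in electronic energy, the reaction energy is -69.7 kcal/mol in the trimethylsilyl member's case and -66.0 kcal/mol in the tert-butyl member's; the trimethylsilyl member's reaction energy is the lower of the two, by 3.7 kcal/mol.

In free energy the reaction energy of the trimethylsilyl member is -52.4 kcal/mol and that of the tert-butyl member -48.9 kcal/mol; the two differ by 3.5 kcal/mol, with the trimethylsilyl member the lower.

The difference, the tert-butyl member's reaction energy less the trimethylsilyl member's, is what a formal exchange would cost or give: the tert-butyl member's reaction forwards together with the trimethylsilyl member's backwards.

Between electronic energy and free energy the shifts in reaction energy are +17.3 kcal/mol for the trimethylsilyl member, +17.1 kcal/mol for the tert-butyl member; the difference between the two changes by 0.2 kcal/mol, from +3.7 kcal/mol to +3.5 kcal/mol.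

For this class the count runs over 112 pairs, which draw on 157 reactions: one reaction energy shifts by 16.8 kcal/mol and a pair's difference by 0.4 kcal/mol (median sizes); in eight pairs out of ten the difference changes by 0.7 kcal/mol at most; of 92 pairs with a lower member in electronic energy, that member is still the lower in free energy in 90, the other one in none, and the call is too close in 2; the pairs counted for the class include this pair.

Given a further pair from this class, the difference in electronic energy serves as the estimate in free energy, to within 0.7 kcal/mol eight times out of ten; of the 92 ranked pairs the ranking survives in 90; one reaction energy alone shifts by 16.8 kcal/mol in the median, at least double the 0.4 kcal/mol of a difference; what is measured is the change of the kind of energy, not the error of the harmonic treatment.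

Held against that rule, this pair's difference changes by 0.2 kcal/mol, within the rule's 0.7 kcal/mol; the trimethylsilyl member stays the lower member, in electronic energy and in free energy.

How often such an estimate holds was counted on some computed cases of the class; for further cases it may hold less often.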